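Student: When people quote "the barrier" for `C/[N:1]=[CH:5]/[CH-:3][N+:6]#[C:4]c1cccc(C#N)c1>>C[n:1]1[cH:5][cH:3][n:6][c:4]1-c1cccc(C#N)c1`, which number do they mean?

Tutor: Start with the bonds, and read them off the drawing. C4-N1 is the one new bond, and nothing breaks as drawn. N1 carries the methyl group and stands at one end of a chain that runs through C5, C3 and N6 to C4, which carries the benzene ring with its cyano group. Joining the two ends of that chain closes the ring. The molecule on the right holds a five-membered ring. C5-N1 drops to a single bond, C4-N6 drops from a triple to a double bond, and C3-C5 rises to a double bond. The left side carries a formal negative charge on C3 and a formal positive charge on N6, and the right side carries no formal charge.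

As drawn, from left to right, this step is a ring closure of a C-imidoyl nitrile ylide to an imidazole.

So what is open? How high is the saddle point on the way to that ring? From which minimum is the height counted? How does the number move with the level of theory, and with the surrounding medium?

What follows is electronic energy at ωB97M-V/def2-TZVP on geometries from B3LYP-D3(BJ)/def2-SVP in the gas phase, with each barrier counted from the reactant at its lowest located minimum, wherever nothing else is named. For this ring closure the calculation finds a barrier of 2.9 kcal/mol at ωB97M-V/def2-TZVP//B3LYP-D3(BJ)/def2-SVP in the gas phase, in electronic energy, above the reactant at its lowest located minimum.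

Now the starting point. The path itself has a minimum at its reactant end, and that minimum is a zero of its own. Quoted from that zero, the step has a barrier of 2.9 kcal/mol at ωB97M-V/def2-TZVP//B3LYP-D3(BJ)/def2-SVP in the gas phase, in electronic energy, above the minimum at the reactant end of the path.

Next, keep the structures and change the method behind the energy. One set of structures, the saddle point and the minima on both sides as optimised at B3LYP-D3(BJ)/def2-SVP, gives a barrier in electronic energy above the reactant at its lowest located minimum in the gas phase of 2.0 kcal/mol at B3LYP-D3(BJ)/def2-SVP, 3.0 kcal/mol at B3LYP/6-31G(d), 2.4 kcal/mol at M06-2X/6-311+G(d,p), 1.6 kcal/mol at PBE0-D3(BJ)/def2-TZVP and 2.9 kcal/mol at ωB97M-V/def2-TZVP. Two comparisons with the method of the geometry come next. With B3LYP-D3(BJ)/def2-SVP as the reference, M06-2X/6-311+G(d,p)//B3LYP-D3(BJ)/def2-SVP moves the barrier, counted from the reactant at its lowest located minimum, by no more than 0.4 kcal/mol, in electronic energy in the gas phase: the two values count as about the same. Likewise, with B3LYP-D3(BJ)/def2-SVP as the reference, PBE0-D3(BJ)/def2-TZVP//B3LYP-D3(BJ)/def2-SVP moves the barrier, counted from the reactant at its lowest located minimum, by no more than 0.4 kcal/mol, in electronic energy in the gas phase: the two values count as about the same.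

Last come the surroundings, with two continuum descriptions for each of two solvents. The barrier, counted from the reactant at its lowest located minimum, moves by 0.7 kcal/mol on the way from the gas phase into a conductor-like polarizable continuum model of acetonitrile, at B3LYP-D3(BJ)/def2-SVP, in electronic energy: the two values count as about the same. With the second description, the barrier, counted from the reactant at its lowest located minimum, moves by 0.8 kcal/mol on the way from the gas phase into the SMD (solvation model based on density) continuum model of acetonitrile, at B3LYP-D3(BJ)/def2-SVP, in electronic energy: the two values count as about the same. For the other solvent, the barrier, counted from the reactant at its lowest located minimum, moves by 0.3 kcal/mol on the way from the gas phase into a conductor-like polarizable continuum model of toluene, at B3LYP-D3(BJ)/def2-SVP, in electronic energy: the two values count as about the same. Its second description completes the set: the barrier, counted from the reactant at its lowest located minimum, moves by 0.4 kcal/mol on the way from the gas phase into the SMD (solvation model based on density) continuum model of toluene, at B3LYP-D3(BJ)/def2-SVP, in electronic energy: the two values count as about the same.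

And where does the step lead? The step has a reaction energy of -59.2 kcal/mol at B3LYP-D3(BJ)/def2-SVP in the gas phase, in electronic energy, between the minima at the two ends of the path. The closure shows a reaction energy of -66.8 kcal/mol at ωB97M-V/def2-TZVP//B3LYP-D3(BJ)/def2-SVP in the gas phase, in electronic energy, between the minima at the two ends of the path.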